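The step as drawn is `CC(=O)/[CH:3]=[N+:4](/C)[O-:5].CNC(=O)[CH:1]=[CH2:8]>>CNC(=O)[C@H:1]1[C@H:3](C(C)=O)[N:4](C)[O:5][CH2:8]1`. Which groups sit on the reacting atoms? C3 carries an acetyl group and one hydrogen, and it is double-bonded to N4. N4 bears a methyl group and O5, with a formal positive charge on N4 and a formal negative charge on O5. C1 carries the methylcarbamoyl group, and C8 is a bare methylene end.

The step drawn here, read from left to right, is a 1,3-dipolar cycloaddition of a nitrone to an alkene.

Two bonds form, C3-C1 and O5-C8, and they close a ring of five atoms: C1, C3, N4, O5 and C8. C3-N4 drops to a single bond, and C1-C8 drops to a single bond.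

What could be guessed from this alone? From these groups one would expect both partners to be electron-poor because the acetyl group and the amide carbonyl each withdraw electrons. The forecaster reasoned that this mismatch should raise the barrier. The forecaster judged that two new sigma bonds should outweigh the carbon-carbon and carbon-nitrogen pi bonds given up. It reasoned that the ring and the lost conjugation of the acetyl group would take back part of that gain, and that the step should still run downhill.

Which number could test this? One saddle point can be quoted as several numbers, all correct, so the convention has to come before any value. In what follows, unless the sentence names something else, read every energy as electronic energy at ωB97M-V/def2-TZVP on geometries from B3LYP-D3(BJ)/def2-SVP in the gas phase and every barrier as measured from the separated molecules.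

How high is the saddle point, then? The calculation finds a 5.9 kcal/mol barrier in electronic energy above the separated molecules at ωB97M-V/def2-TZVP//B3LYP-D3(BJ)/def2-SVP in the gas phase. The blind forecast of 15.0 kcal/mol for the barrier in electronic energy above the separated molecules at ωB97M-V/def2-TZVP//B3LYP-D3(BJ)/def2-SVP in the gas phase proved 9.1 kcal/mol too high.

Is the bare electronic energy enough? Zero-point energy is the vibrational energy that a molecule keeps even at absolute zero. Including it, the step faces a 7.5 kcal/mol barrier in electronic energy with zero-point energy above the separated molecules at ωB97M-V/def2-TZVP//B3LYP-D3(BJ)/def2-SVP in the gas phase. Next in line is enthalpy, with a 6.8 kcal/mol barrier in enthalpy above the separated molecules at ωB97M-V/def2-TZVP//B3LYP-D3(BJ)/def2-SVP in the gas phase. Free energy brings a 20.8 kcal/mol barrier in free energy (harmonic, 1 atm) above the separated molecules at ωB97M-V/def2-TZVP//B3LYP-D3(BJ)/def2-SVP in the gas phase.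

Do the low modes matter? Handling them differently yields a 21.5 kcal/mol barrier in free energy (low modes after Grimme, 1 atm) above the separated molecules at ωB97M-V/def2-TZVP//B3LYP-D3(BJ)/def2-SVP in the gas phase. And the standard state? Changing it yields an 18.9 kcal/mol barrier in free energy (harmonic, 1 M) above the separated molecules at ωB97M-V/def2-TZVP//B3LYP-D3(BJ)/def2-SVP in the gas phase. The same change on the other treatment leaves a 19.6 kcal/mol barrier in free energy (low modes after Grimme, 1 M) above the separated molecules at ωB97M-V/def2-TZVP//B3LYP-D3(BJ)/def2-SVP in the gas phase.

From where is the climb counted? Another starting point brings a 16.6 kcal/mol barrier in electronic energy above the complex of the two partners at ωB97M-V/def2-TZVP//B3LYP-D3(BJ)/def2-SVP in the gas phase. The same zero also carries an 18.3 kcal/mol barrier in free energy (low modes after Grimme, 1 atm) above the complex of the two partners at ωB97M-V/def2-TZVP//B3LYP-D3(BJ)/def2-SVP in the gas phase.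

Where does the step lead? The path has a reaction energy of -25.0 kcal/mol in electronic energy between the minima at the two ends of the path at ωB97M-V/def2-TZVP//B3LYP-D3(BJ)/def2-SVP in the gas phase. The geometry calculation has a reaction energy of -16.9 kcal/mol in electronic energy between the minima at the two ends of the path at B3LYP-D3(BJ)/def2-SVP in the gas phase. The step also has a reaction energy of -35.7 kcal/mol in electronic energy between the separate, relaxed molecules of the two sides at ωB97M-V/def2-TZVP//B3LYP-D3(BJ)/def2-SVP in the gas phase. The blind forecast of -24.0 kcal/mol for the reaction energy in electronic energy between the separate, relaxed molecules of the two sides at ωB97M-V/def2-TZVP//B3LYP-D3(BJ)/def2-SVP in the gas phase proved 11.7 kcal/mol too high.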